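A: Here is the problem. Take the step `C/[C:2](O[C:1](O)=[CH2:7])=[CH:4]\[NH2:6]>>[H]/[N:6]=[CH:4]/[C:2]1(C)O[C:1]1(O)[CH3:7]`, in which one molecule gives one molecule. How high is the barrier, and what is the reaction energy? Energies are given in electronic energy at B3LYP-D3/TZVP in the gas phase, unless something else is named, and a barrier is counted from the reactant as the data set optimised it on its own. The RGD1 data set reports no path followed from this saddle point at a DFT level; it assigned the saddle point to this reaction with a trained classifier; the energies, at B3LYP-D3/TZVP, are the set's own, and the bond orders and charges are ours, at B3LYP-D3(BJ)/def2-SVP on the set's geometries.

B: Read me the reactant before anything else.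

A: An ether oxygen joins C1 and C2. C1 carries a hydroxyl group and a double bond to the methylene carbon C7. C2 carries a methyl group and a double bond to C4, and C4 bears the amino nitrogen N6, which holds H6.

B: And the product?

A: C1 and C2 are bonded, so with the ether oxygen they make a three-membered ring. C7 has become a methyl group that holds the former H6. N6 has given up H6 and is drawn with a double bond to C4.

B: List the changes, then.

A: C1-C2 forms and C7-H6 forms. N6-H6 breaks. N6-C4 rises to a double bond. C2-C4 drops to a single bond, and C1-C7 drops to a single bond.

B: Which atoms take part at the saddle point, and what shape do they make?

A: H6, N6, C4, C2, C1 and C7. The reacting atoms form a ring of six atoms.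

B: Two things happen in that ring, a carbon-carbon closure and a hydrogen transfer. How far has each come at the saddle point? Say what your measure is.

A: For the measure, the bond orders are of Wiberg's kind, in the IAO basis and the charges are IAO charges, at B3LYP-D3(BJ)/def2-SVP on the data set's geometries. On the ring closure, C1-C2 has made 70% of its change in bond order at the transition state. On the hydrogen, C7-H6 has made 22% of its change in bond order, and N6-H6 has made 23% of its change in bond order.

B: What do the distances look like?

A: The geometry shows lengths of 1.85 Å for C7-H6 and 1.64 Å for C1-C2 and 1.11 Å for N6-H6.

B: How does the closure compare with each bond to H6?

A: On the forming pair, at the transition state, C7-H6 is less advanced than C1-C2. On the bond that breaks, at the transition state, N6-H6 is less advanced than C1-C2.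

B: How evenly are the changes spread, and where does the saddle point stand overall?

A: The calculation gives a synchronicity of 0.59 at the transition state. On the average, the three forming and breaking bonds have made 38% of their change in bond order on average at the transition state, and the saddle point is early.

B: Does charge build up on the two carbons of the former double bond?

A: The calculation puts 0.40 e on C1 at the transition state and -0.49 e on C7.

B: Now the height.

A: The calculation gives a barrier in electronic energy at B3LYP-D3/TZVP in the gas phase (above the reactant as the data set optimised it on its own) that comes to 61.2 kcal/mol.

B: And the balance between the two sides?

A: It gives a -0.6 kcal/mol reaction energy in electronic energy at B3LYP-D3/TZVP in the gas phase (between the molecules of the two sides, each as the data set optimised it on its own).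

B: The way back?

A: For the back reaction the calculation gives a reverse barrier of 61.8 kcal/mol in electronic energy at B3LYP-D3/TZVP in the gas phase (above the product as the data set optimised it on its own).

In short: a barrier of 61.2 kcal/mol in electronic energy at B3LYP-D3/TZVP in the gas phase (above the reactant as the data set optimised it on its own); a reaction energy of -0.6 kcal/mol in electronic energy at B3LYP-D3/TZVP in the gas phase (between the molecules of the two sides, each as the data set optimised it on its own).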